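`COC(=O)[c:9]1c(=O)o[cH:1][cH:4][cH:5]1.C[C:2]([N+](=O)[O-])=[CH2:8]`

The methyl ester group sits on C9 of the pyrone `COC(=O)[c:9]1c(=O)o[cH:1][cH:4][cH:5]1`, and the ring carbonyl carbon stands right beside it. C5 is the other ring neighbour of C9 and carries one hydrogen. At the opposite end of the diene unit, C1 carries one hydrogen and is bonded to the ring oxygen, with C4 as its carbon neighbour. The pyrone is a six-membered ring with one oxygen in it. The alkene `C[C:2]([N+](=O)[O-])=[CH2:8]` has a methyl group and a nitro group on C2, while C8 is a methylene end. The product side holds one molecule, `COC(=O)[C@@:9]12C(=O)O[C@@H:1]([CH:4]=[CH:5]1)[C@@:2](C)([N+](=O)[O-])[CH2:8]2`. The step drawn here, read from left to right, is a Diels-Alder reaction of a 2-pyrone with an alkene.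

C9-C8 and C1-C2 are the two new bonds on the product side, and no drawn bond breaks. C9-C5, C4-C1 and C8-C2 each drop to a single bond, and C5-C4 rises to a double bond. C9 and C1 are the two bridgehead atoms of the product, joined by three bridges of two atoms each: C5 and C4, C8 and C2, and the carbonyl carbon with the ring oxygen. C9 has four carbon neighbours: the ester carbon, the ring carbonyl carbon, C5 and C8. C2 is bonded to C1, C8, the methyl carbon and the nitro nitrogen. C8 is a methylene between C2 and C9. The drawing gives C9, C1 and C2 a defined configuration.

The geometries come from B3LYP-D3(BJ)/def2-SVP and stay the same at both levels; the comparison is of electronic energies in the gas phase; reaction energies are differences between the separate, relaxed molecules of the two sides. This step's reaction energy reads -27.7 kcal/mol at M06-2X/def2-TZVP and -32.2 kcal/mol at ωB97M-V/def2-TZVP; that is a shift of -4.5 kcal/mol. Among the 317 steps counted for this class, the median shift is -4.1 kcal/mol, with eight of ten between -4.7 kcal/mol and -3.5 kcal/mol; this step is among those counted and lies inside that span. On a further step of the class, take 4.1 kcal/mol off the value at M06-2X/def2-TZVP, and the result estimates that step's reaction energy at ωB97M-V/def2-TZVP, usually to within 0.6 kcal/mol, as far as that span reaches from the median; that margin is on the change of level alone. For this step the rule yields -27.7 kcal/mol less 4.1 kcal/mol, that is -31.8 kcal/mol, against -32.2 kcal/mol at ωB97M-V/def2-TZVP, a gap of 0.4 kcal/mol, inside the margin.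

How often such an estimate holds was counted on some computed cases of the class; for further cases it may hold less often.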